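In the reaction as drawn, `C[S@@:7](=[O:5])[C:6]1([CH3:2])CCCCCC1>>C[S:7][OH:5].C1CCC[C:6](=[CH2:2])CC1`, sulfur S7 of the reactant carries O5, a methyl group and the ring carbon C6. The step drawn here, read from left to right, is a sulfoxide syn elimination. C6 is a quaternary carbon: besides S7, it bears the methyl carbon C2 and two methylene neighbours in a saturated seven-membered ring. C2 carries three hydrogens, one of them named H2. O5 is drawn with a double bond to S7, and S7 is drawn with a defined configuration. One molecule of reactant gives two molecules of product. The H2-C2 bond breaks and the new H2-O5 bond forms, which places H2 on oxygen. The C6-S7 bond breaks, and this cuts the sulfur fragment from the ring. C2-C6 rises to a double bond. The hydrocarbon product is methylenecycloheptane, in which C6 bears C2 as an exocyclic methylene group. The other product is methanesulfenic acid, in which S7 bears the methyl group and a single bond to O5, and O5 bears the former H2. In the steps of this class one molecule passes through the saddle point; either barrier is a height above the reactant at its lowest located minimum; energies, harmonic frequencies and geometries are from B3LYP-D3(BJ)/def2-SVP, gas phase. To the electronic barrier is added the change in zero-point energy, the energy that a molecule's vibrations keep even at absolute zero. This step's barrier: 22.2 kcal/mol in electronic energy, 18.3 kcal/mol with zero-point energy; the correction is -3.9 kcal/mol. Among 127 steps of this class the correction runs from -4.3 kcal/mol to -3.6 kcal/mol in four cases of five, with -3.9 kcal/mol as its median; the step told here lies inside that range. A margin of 0.4 kcal/mol around the electronic barrier less 3.9 kcal/mol took in at least four in five of these steps: keep it for a further step. Checked on this step itself: 18.3 kcal/mol from the rule, 18.3 kcal/mol from the calculation, a distance of 0.0 kcal/mol, inside the margin. On the same geometries the more reliable ωB97M-V/def2-TZVP gives this step an electronic barrier of 35.5 kcal/mol.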